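Which bonds have to be made and broken in `C[CH2:6][C:4]Cl>>C/[CH:6]=[CH:4]\Cl`?

As drawn, from left to right, this step is a 1,2-shift of hydrogen in a singlet carbene.

The bond H6-C4 is new on the product side, and the bond H6-C6 is gone. The hydrogen H6 is bonded to C6 on the left of the arrow and to C4 on the right. The reactant is an open-chain chlorocarbene with three carbons in its chain. C4 is its carbene carbon and bears a chlorine atom. C6 is the methylene carbon next to it and bears a methyl group. The product is a chloroalkene with the same three carbons in its chain. C6-C4, drawn single in the reactant, rises to a double bond. C4 has two neighbours in the reactant and three in the product, where H6 is the new one. In the product, C6 bears one hydrogen, the one of its two that does not migrate. The new double bond is drawn with the methyl group and the chlorine atom on the same side.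

In this class one molecule becomes another; everything here is at B3LYP-D3(BJ)/def2-SVP in the gas phase, the geometries and harmonic frequencies too; both reaction energies are taken between the reactant and the product, each at its lowest located minimum, the reactant side's energy being taken off the product side's. In electronic energy the reaction energy is -62.0 kcal/mol, with zero-point energy -60.4 kcal/mol: this step's correction comes to +1.6 kcal/mol. Zero-point energy is what vibrations hold even at absolute zero; as many molecules leave as entered, and what changes is how stiff the vibrations are. Over all 14,077 computed steps in which one molecule becomes another, whatever their class, none larger than 26 non-hydrogen atoms, the median of the corrections is 0.0 kcal/mol and four in five fall between -0.9 kcal/mol and +1.8 kcal/mol; where no class is known, nothing is added to the electronic reaction energy; keep a margin of 1.8 kcal/mol. Narrowed to this class (117 counted steps) the median correction is +1.6 kcal/mol and four in five fall between +0.8 kcal/mol and +2.0 kcal/mol; this step lies inside that range. For a further step of the class: add 1.6 kcal/mol to its electronic reaction energy to obtain the one with zero-point energy; margin 0.8 kcal/mol, as far as that range reaches from the median; what the margin covers is the correction's spread, not the error of a reaction energy. This step by the coarser rule: -62.0 kcal/mol unchanged, against -60.4 kcal/mol from the calculation, a gap of 1.6 kcal/mol, inside that rule's margin of 1.8 kcal/mol. With the class's median, -62.0 kcal/mol plus 1.6 kcal/mol, the estimate for this step, -60.4 kcal/mol, meets the computed value to the tenth; the nearer estimate is the class's.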